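Which bonds change in the step `CO[CH:8]=[C:9]=O.C[C:5](C)=[C:2]=O>>CO[C@@H:8]1[C:9](=O)[C:5](C)(C)[C:2]1=O`, and how high is its barrier?

Both partners are ketenes, and each has a chain of two carbons and one oxygen joined by two double bonds. In `CO[CH:8]=[C:9]=O` the central carbon of that chain is C9, and its carbon neighbour C8 bears a methoxy group and one hydrogen. In `C[C:5](C)=[C:2]=O` the central carbon is C2, and its carbon neighbour C5 bears two methyl groups and no hydrogen. Each partner therefore brings one substituted end carbon and one central carbon that carries the oxygen.

The product `CO[CH:8]1[C:9](=O)[C:5](C)(C)[C:2]1=O` contains every heavy atom of both partners, and nothing leaves. It has a four-membered ring built from four carbons, and reading around the ring gives C8, C9, C5, C2. C8 keeps its methoxy group and its hydrogen, C5 keeps both methyl groups, and C9 and C2 are now ring ketone carbons, each lying between C8 and C5. The substituted end of each partner is thus bonded to the central carbon of the other.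

Two new bonds are required: C8-C2 forms in the same step as C9-C5. Within the partners, C8-C9 drops to a single bond and C5-C2 drops to a single bond. Both carbon-oxygen double bonds remain as drawn. C8 and C5 each end with four single bonds, and C9 and C2 each end with two ring single bonds and one double bond to oxygen.

No structure was relaxed in a solvent: each number there rests on single points at the gas-phase geometries and is set against the gas phase; energies are electronic, at B3LYP-D3(BJ)/def2-SVP, the barrier counted from the complex of the two partners; 0.5 kcal/mol or less counts as about the same.

The calculation finds a barrier of 21.0 kcal/mol in the gas phase.

In the conductor-like model acetonitrile lowers the barrier by 5.2 kcal/mol and toluene lowers it by 2.8 kcal/mol.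

In SMD acetonitrile lowers the barrier by 5.2 kcal/mol and toluene lowers it by 2.6 kcal/mol.

Which of the two continuum models is used, the conductor-like one or SMD, moves the barrier by no more than 0.5 kcal/mol for either solvent.

Charges are IAO charges.

The labelled atoms are C8, which bears the methoxy group, C5, which bears the two methyl groups, and the two ketone carbons C9 and C2; at these atoms C8-C2 and C9-C5 form, while C8-C9 and C5-C2 each drop to a single bond.

The labelled atoms bear 0.20 e less charge, whatever its sign, at the transition state than at the reactant end of the path.

Of every 100 steps computed alike whose labelled atoms bear over 0.10 e less charge, signs aside, at the transition state, acetonitrile in the conductor-like model lowers the barrier in 31, leaves it about the same in 36 and raises it in 33: this step is one of the 31 with the lower barrier; in SMD acetonitrile lowers this step's barrier.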